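`C/[N+:4]([O-:7])=[CH:1]/c1cccc(Cl)c1.FC(F)(F)[C:2]#[C:5]C(F)(F)F`

This case starts from two small partners and the groups they carry. On one partner, C1 bears one hydrogen and a phenyl ring with a chlorine in the meta position, and a double bond joins it to N4. N4 bears a methyl group and O7, and the drawing gives N4 a formal positive charge and O7 a formal negative one. C1, N4 and O7 thus make a chain of three atoms, with C1 and O7 at its two ends. On the other partner, a triple bond joins C2 and C5, and each of these carbons bears one trifluoromethyl group. The two alkyne carbons have the same substituent, and the labels alone tell them apart: as drawn, C2 meets C1 and C5 meets O7.

The reaction as drawn is `C/[N+:4]([O-:7])=[CH:1]/c1cccc(Cl)c1.FC(F)(F)[C:2]#[C:5]C(F)(F)F>>C[N:4]1[O:7][C:5](C(F)(F)F)=[C:2](C(F)(F)F)[C@H:1]1c1cccc(Cl)c1`. The step drawn here, read from left to right, is a 1,3-dipolar cycloaddition of a nitrone to an alkyne.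

Two bonds form, C1-C2 and O7-C5, and the product holds a five-membered ring of C1, C2, C5, O7 and N4. C1 keeps its hydrogen and its phenyl ring, and C2 and C5 each keep their trifluoromethyl group. In the drawing C1-N4 drops to a single bond, C2-C5 goes from triple to double, and N4-O7 stands as a single bond on both sides. The product is drawn with no formal charges on N4 and O7. The drawing leaves open the height of the path and the place of its transition state.

Energies are given in electronic energy at B3LYP-D3(BJ)/def2-SVP in the gas phase and a barrier is counted from the complex of the two partners, unless something else is named. Here bond orders are Wiberg bond orders in the IAO basis.

Where on the path does the transition state lie? The transition state is reached at 49% of the stretch of the path in which the bonds change. The atoms to look at are C1 and C2, and O7 and C5. 49% into the stretch of the path in which the bonds change, the electronic energy at B3LYP-D3(BJ)/def2-SVP in the gas phase stands at 11.3 kcal/mol above the complex of the two partners; C1-C2 is 2.28 Å long (bond order 0.28), O7-C5 is 1.97 Å long (0.38).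

How high is the barrier? The calculation finds a barrier of 11.3 kcal/mol at B3LYP-D3(BJ)/def2-SVP in the gas phase, in electronic energy, above the complex of the two partners, and beside it stands a barrier of 12.0 kcal/mol at ωB97M-V/def2-TZVP//B3LYP-D3(BJ)/def2-SVP in the gas phase, in electronic energy, above the complex of the two partners.

How far have the two forming bonds come at the transition state? At the transition state the two forming bonds stand, on average, at 31% of their change in bond order; under 40% counts as early and over 60% as late, so it is early; the per cent of the stretch measures something else, the place on the way. Along the path the bonds change in one stage.

Beyond the transition state, the same atoms are the ones to read: C1 and C2, and O7 and C5. 98% into the stretch of the path in which the bonds change, the electronic energy at B3LYP-D3(BJ)/def2-SVP in the gas phase stands at 24.1 kcal/mol below the complex of the two partners; C1-C2 is 1.61 Å long (bond order 0.91), O7-C5 is 1.39 Å long (1.03). The path goes on beyond the point at 98% of that stretch: the energy there is still 16.8 kcal/mol above the minimum at the product end of the path. The calculation gives a -40.9 kcal/mol reaction energy at B3LYP-D3(BJ)/def2-SVP in the gas phase, in electronic energy, between the minima at the two ends of the path.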